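The answer begins with the bonds that change, read from the step itself: `[Pd+:1]<-1(<-[P:2](C)(C)C)(<-[P:5](C)(C)C)([c:6]2cc(/N=C3\NC(=O)/C(=C/c4ccccc4)S3)ccc2F)<-[CH2:3]=[CH2:4]1>>[Pd+:1]1<-2(<-[P:2](C)(C)C)(<-[cH]3[c:6]2([CH2:3][CH2:4]1)c(F)ccc3/N=C1\NC(=O)/C(=C/c2ccccc2)S1)<-[P:5](C)(C)C`. As drawn, C6-C3 forms, Pd1-C3 breaks and Pd1-C6 loosens. What happens here is an insertion of an alkene into a bond between cationic palladium and an aryl carbon. At the start Pd1 holds two trimethylphosphine ligands. The source of the structures and energies is OrbMol v2, a neural network potential. The system is a cation with one charge, treated without a counterion. This is a single step of the cycle, from a complex treated as formed. Besides the phosphorus ligands, the metal carries the aryl group through C6 and the alkene C3-C4 side-on. The aryl ring bears fluorine on a carbon bonded to C6, and an imine nitrogen links the same ring to a thiazolidinone ring with a benzylidene group. On Pd1, C6 lies opposite P2 at the start and C4 opposite P5 at the end, and no rearranged form was computed. At the start the alkene already lies in the plane of the other ligands, and the cost of turning it from an upright form is not counted. At the end the ring that moved is held side-on by Pd1, through C6 and a neighbouring carbon, drawn as two arrows.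

The forecaster saw the drawing, the kind of step, the method and a note on the starting form, and no number. The forecaster read the alkene as already sitting next to the aryl, with no ligand needing to move first, and took the step as a direct shift of the aryl onto C3. The positive charge was taken to make the alkene electrophilic and to help the migration, while the small, strongly donating phosphines worked against this by enriching the metal and strengthening back-donation, although their crowding favoured the shift somewhat. The ring fluorine was judged to tighten the metal-aryl bond and make the aryl a slightly poorer migrant, which pushed the estimated barrier up a little, and the remote imine-linked heterocycle was set aside as a minor electrostatic influence. The forecaster reasoned that migration through the aryl pi system gave a fairly early to central saddle point, with the ipso carbon staying in contact with the metal and its bond only modestly stretched. The forecaster then weighed the product as trading an alkene pi bond and a metal-aryl bond for a carbon-carbon sigma bond and a metal-alkyl bond, and, with only a weak side-on contact from the ortho carbon partly refilling the vacant site, settled on moderate exothermicity.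

Turning to the computed geometries, a sound answer takes the forming bond first. C6-C3 goes from 2.63 Å in the first minimum to 2.03 Å at the saddle point and to 1.51 Å in the second minimum. The forecast of 2.00 Å for C6-C3 in the transition structure turned out 0.03 Å too short. The contacts between the metal and the migrating partners come next. Pd1-C6 runs from 2.05 Å in the first minimum to 2.14 Å at the saddle point. For Pd1-C6 at the saddle the forecast was 2.12 Å, 0.02 Å too short. In the first minimum Pd1-C3 is 2.38 Å, at the transition state 2.35 Å, in the second minimum 2.76 Å. At the saddle point Pd1-C4 is 2.12 Å, in the second minimum 2.07 Å. C4-C3 reads 1.42 Å in the transition structure, against 1.35 Å in the first minimum and 1.52 Å in the second minimum. The phosphorus contacts complete the geometric part of the answer. In the first minimum Pd1-P2 is 2.40 Å, at the saddle point 2.31 Å, in the second minimum 2.24 Å. In the first minimum Pd1-P5 is 2.29 Å, at the transition state 2.34 Å, in the second minimum 2.40 Å. OrbMol v2 imitates ωB97M-V/def2-TZVPD, and a small network taught at this level on like steps corrected the electronic energies. The final part of the answer deals with the energies and the verdict on the forecast. Barriers are counted from the first minimum, as gas-phase electronic energy. The step passes over a 7.5 kcal/mol barrier. The path was followed from a single starting conformer. The guess for the barrier, 17.0 kcal/mol, lay 9.5 kcal/mol too high. Counted from the start, the final form is 17.3 kcal/mol lower, which leaves a barrier that comes to 24.8 kcal/mol for the way back. The forecast of -11.0 kcal/mol for end minus start ended up 6.3 kcal/mol too high.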